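What does "the barrier" mean for the step `[CH:9]#[N+:8][S-:5].CC(=O)O[C:1]1=[CH:7]CCCC1>>CC(=O)O[C@:1]12CCCC[C@H:7]1[S:5][N:8]=[CH:9]2`, where one saddle point can be quoted as several numbers?

Two bonds have to be made, C9-C1 and S5-C7. C1-C7 drops to a single bond. C9-N8 is drawn triple on the left and double on the right. The formal charges on N8 and S5 are gone in the product. That product is a bicycle: a five-membered ring fused to the six-membered ring that the alkene brought along. As drawn, from left to right, this step is a 1,3-dipolar cycloaddition of a nitrile sulfide to an alkene.

Three questions are open. How high does the saddle point stand above the separated molecules? How does that height shift from one kind of energy to the next? And what do other levels give on the same geometries?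

The level is ωB97M-V/def2-TZVP//B3LYP-D3(BJ)/def2-SVP in the gas phase and the energies are given in electronic energy, unless something else is named; a barrier is counted from the separated molecules. Bare electronic energy is the place to start, and here the step has an 11.7 kcal/mol barrier in electronic energy above the separated molecules at ωB97M-V/def2-TZVP//B3LYP-D3(BJ)/def2-SVP in the gas phase.

Zero-point energy is the first term to enter, and with it the step has a 13.0 kcal/mol barrier in electronic energy with zero-point energy above the separated molecules at ωB97M-V/def2-TZVP//B3LYP-D3(BJ)/def2-SVP in the gas phase. For the geometry's own level, going from electronic energy to electronic energy with zero-point energy at B3LYP-D3(BJ)/def2-SVP in the gas phase raises the barrier, counted from the separated molecules, by 1.3 kcal/mol. Enthalpy is the next kind, where the calculation places a 12.1 kcal/mol barrier in enthalpy above the separated molecules at ωB97M-V/def2-TZVP//B3LYP-D3(BJ)/def2-SVP in the gas phase. On the geometry's own level, going from electronic energy to enthalpy at B3LYP-D3(BJ)/def2-SVP in the gas phase moves the barrier, counted from the separated molecules, by 0.4 kcal/mol, which counts as about the same. Free energy comes after it, and the harmonic treatment gives a 24.6 kcal/mol barrier in free energy (harmonic, 1 atm) above the separated molecules at ωB97M-V/def2-TZVP//B3LYP-D3(BJ)/def2-SVP in the gas phase. Going from electronic energy to free energy (harmonic, 1 atm) at B3LYP-D3(BJ)/def2-SVP in the gas phase raises the barrier, counted from the separated molecules, by 12.9 kcal/mol. The low modes can be handled another way, and then the step shows a 24.8 kcal/mol barrier in free energy (low modes after Grimme, 1 atm) above the separated molecules at ωB97M-V/def2-TZVP//B3LYP-D3(BJ)/def2-SVP in the gas phase. Going from electronic energy to free energy (low modes after Grimme, 1 atm) at B3LYP-D3(BJ)/def2-SVP in the gas phase raises the barrier, counted from the separated molecules, by 13.1 kcal/mol.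

The standard state of a free energy names the concentration at which every dissolved species is counted, a fixed molarity in place of a fixed gas pressure. Turning to the molar state, the harmonic treatment yields a 22.7 kcal/mol barrier in free energy (harmonic, 1 M) above the separated molecules at ωB97M-V/def2-TZVP//B3LYP-D3(BJ)/def2-SVP in the gas phase. Going from electronic energy to free energy (harmonic, 1 M) at B3LYP-D3(BJ)/def2-SVP in the gas phase raises the barrier, counted from the separated molecules, by 11.0 kcal/mol. With the low modes after Grimme, the molar state gives a 22.9 kcal/mol barrier in free energy (low modes after Grimme, 1 M) above the separated molecules at ωB97M-V/def2-TZVP//B3LYP-D3(BJ)/def2-SVP in the gas phase. Going from electronic energy to free energy (low modes after Grimme, 1 M) at B3LYP-D3(BJ)/def2-SVP in the gas phase raises the barrier, counted from the separated molecules, by 11.2 kcal/mol.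

The last question keeps the structures and swaps the functional and the basis set. Keeping the structures of the saddle point and of the minima on both sides as B3LYP-D3(BJ)/def2-SVP gave them, the barrier in electronic energy above the separated molecules in the gas phase is 6.3 kcal/mol at B3LYP-D3(BJ)/def2-SVP, 15.0 kcal/mol at B3LYP/6-31G(d), 5.7 kcal/mol at PBE0-D3(BJ)/def2-SVP, 10.9 kcal/mol at ωB97X-D/def2-SVP and 11.7 kcal/mol at ωB97M-V/def2-TZVP. Against the geometry's own level, in electronic energy in the gas phase, the change from B3LYP-D3(BJ)/def2-SVP to B3LYP/6-31G(d)//B3LYP-D3(BJ)/def2-SVP raises the barrier, counted from the separated molecules, by 8.7 kcal/mol. Beside that stands a second comparison: in electronic energy in the gas phase, the change from B3LYP-D3(BJ)/def2-SVP to PBE0-D3(BJ)/def2-SVP//B3LYP-D3(BJ)/def2-SVP moves the barrier, counted from the separated molecules, by 0.6 kcal/mol, which counts as about the same. And for the third change, in electronic energy in the gas phase, the change from B3LYP-D3(BJ)/def2-SVP to ωB97X-D/def2-SVP//B3LYP-D3(BJ)/def2-SVP raises the barrier, counted from the separated molecules, by 4.6 kcal/mol.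

Where does the step lead? It closes to `CC(=O)O[C@@]12C=NS[C@@H]1CCCC2`. The path has a reaction energy of -31.0 kcal/mol in electronic energy between the minima at the two ends of the path at B3LYP-D3(BJ)/def2-SVP in the gas phase. The step shows a reaction energy of -40.8 kcal/mol in electronic energy between the minima at the two ends of the path at ωB97M-V/def2-TZVP//B3LYP-D3(BJ)/def2-SVP in the gas phase.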